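How high is the barrier, and what does the transition state look like, for the step `CC(=O)[C:5]1=[C:3](C)[N:7](c2ccccc2)[C:6](=[O:9])[C:1]1=[O:8]>>CC(=O)[C:5](/[C:3](C)=[N:7]/c1ccccc1)=[C:1]=[O:8].[C-:6]#[O+:9]`?

The forecaster could see the drawn structures, the bonds that change, the level and the medium, and it could see none of the calculated numbers. The reading starts from the drawing. The ring of the reactant has five atoms. Its sequence runs N7, C6, C1, C5, C3 and back to N7. N7 bears the phenyl group, C3 bears a methyl group and C5 bears the acetyl group, while C6 and C1 are the two carbonyl carbons, with O9 on C6 and O8 on C1. N7-C6 and C6-C1 break, and C6 leaves with O9 as carbon monoxide. The four other ring atoms open to a chain with C1 as the ketene carbon. C1-C5 rises to a double bond, N7-C3 gains double-bond character, C5-C3 drops to a single bond and C6-O9 rises to a triple bond. The step drawn here, read from left to right, is a loss of carbon monoxide from a pyrrole-2,3-dione to an imidoylketene.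

The forecaster judged C6-C1 to be weak because two adjacent electron-poor carbons would repel each other. It reasoned that breaking this bond should also let C1 relax into the linear ketene unit. It argued that N7-C6 should resist longer because the nitrogen lone pair and the phenyl ring would reinforce that amide bond, but it was mistaken about the phenyl ring, which competes with the carbonyl group for that lone pair. At the saddle point it expected a long stretch in C6-C1 and a mild stretch in N7-C6 beyond a normal single bond. The forecaster reasoned that a ring bond would be lost with only partial compensation from the developing ketene and imine conjugation, and it judged the barrier from that balance. The forecaster concluded that the transition state would be central because one bond should be far advanced while the other stayed intact.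

Take the amide bond of the ring first. The optimised structures have N7-C6 measuring 1.41 Å at the reactant end of the path and N7-C6 measuring 2.18 Å at the transition state. The forecast of 1.62 Å for N7-C6 was 0.56 Å too short.

The bond between the two carbonyl carbons comes next. The same two structures have C6-C1 measuring 1.56 Å at the reactant end of the path and C6-C1 measuring 2.31 Å at the transition state. The forecast of 2.15 Å for C6-C1 was 0.16 Å too short.

By bond order is meant the Wiberg bond order in the IAO basis, by charge the IAO charge, at B3LYP-D3(BJ)/def2-SVP. At the saddle point, the bond order of N7-C6 at the transition state, 0.25, and that of C6-C1, 0.21, are about the same. The atoms of the opening chain show an N7-C3 bond order of 1.72 at the transition state, a C1-C5 bond order of 1.45 and a C5-C3 bond order of 1.08. The two carbonyl units show a C6-O9 bond order of 2.37 and a C1-O8 bond order of 2.03. The carbon that leaves appears as C6 with a charge of 0.38 e at the reactant end of the path and C6 with a charge of 0.18 e at the transition state. Its ring neighbour in the ketene unit appears as C1 with a charge of 0.30 e at the reactant end of the path and C1 with a charge of 0.45 e at the transition state.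

How far along the path does this saddle point stand? N7-C6 has covered 78% of the way to its product bond order, and C6-C1 has covered 76% of the way to its product bond order. The two breaking bonds have made 77% of their change in bond order on average. The blind forecast that the transition state would be central does not hold: the transition state is late. The path runs in two stages through a single transition state, with no minimum between them.

The energies remain. For these, the level is ωB97X-D/def2-SVP//B3LYP-D3(BJ)/def2-SVP in the gas phase and the energies are given in electronic energy, unless something else is named; a barrier is counted from the reactant at its lowest located minimum. The balance of the whole step is a reaction energy of 41.3 kcal/mol in electronic energy between the separate, relaxed molecules of the two sides at ωB97X-D/def2-SVP//B3LYP-D3(BJ)/def2-SVP in the gas phase. For the height of the saddle point, keeping the structures of the saddle point and of the minima on both sides as B3LYP-D3(BJ)/def2-SVP gave them, the barrier in electronic energy above the reactant at its lowest located minimum in the gas phase is 45.3 kcal/mol at B3LYP-D3(BJ)/def2-SVP, 41.4 kcal/mol at M06-2X/6-311+G(d,p), 41.5 kcal/mol at M06-2X/def2-TZVP, 46.3 kcal/mol at ωB97X-D/6-311+G(d,p) and 51.8 kcal/mol at ωB97X-D/def2-SVP. The blind forecast of 33.0 kcal/mol for the barrier in electronic energy above the reactant at its lowest located minimum at ωB97X-D/def2-SVP//B3LYP-D3(BJ)/def2-SVP in the gas phase was 18.8 kcal/mol too low. With the geometries unchanged, a better level, ωB97M-V/def2-TZVP, gives this step a barrier of 42.1 kcal/mol and a reaction energy of +28.6 kcal/mol.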